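The forecaster saw the structures, the bonds that change and what was asked. The energy of the step, the lengths at the saddle point and the bond orders lay outside its view. The step as drawn is `CN(C)C(=O)[C@@]1(C)C[C@H:9]2[CH:8]=[CH:1][C@@H:3]1[N:2]=[N:6]2>>CN(C)C(=O)[C@@]1(C)C[CH:9]=[CH:8][CH:1]=[CH:3]1.[N:6]#[N:2]`.

The step drawn here, read from left to right, is a retro-Diels-Alder loss of dinitrogen from the bicyclic adduct of an azine and an alkene.

What can be read off the drawing? C3 and C9 are the bridgehead carbons of the reactant. One bridge is the nitrogen-nitrogen double bond between N2 and N6. Another is the carbon-carbon double bond between C1 and C8. The third runs from C3 through a quaternary carbon, which bears a methyl group and a dimethylamide group, and then through a methylene to C9. In the same step C9-N6 and N2-C3 break, N2 and N6 leave as dinitrogen, and a ring with two carbon-carbon double bonds remains.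

Where on the path would the transition state lie? The forecaster reasoned that the bicyclic skeleton already holds the two breaking bonds aligned with the double bond between C1 and C8. It pictured a rearrangement that was geometrically primed. The forecaster argued that release of a gas with a very strong triple bond should push the transition state toward the reactant side. The bonds should need only a modest stretch before the system tips over. The forecaster concluded that the transition state would be early.

How would the two breaking bonds compare? The forecaster noted that the substitution is uneven and expected a nearly synchronous process all the same. The quaternary carbon beside C3 should make N2-C3 a little readier to loosen. C9-N6 has only a methylene next to its carbon, and N2-C3 was expected to come out slightly longer.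

How high would the barrier be? The forecaster reasoned that the unsaturated bridge should make this loss of dinitrogen easier than the same loss from a saturated bicycle. It also reasoned that a strongly exergonic outcome should point to a modest free energy of activation.

Now to the calculation, and to the geometry of the step. The reactant end has C9-N6 at 1.52 Å at the reactant end of the path and N2-C3 at 1.52 Å. The saddle point of the step carries a single imaginary frequency of 501i cm-1. The optimised structure there has C9-N6 at 1.81 Å at the transition state; the forecast of 2.03 Å for C9-N6 was 0.22 Å too long. The second breaking bond stands at N2-C3 at 1.83 Å; the forecast of 2.08 Å for N2-C3 was 0.25 Å too long.

How far have the bonds come at that point? Charges are IAO charges and bond orders are Wiberg bond orders in the IAO basis. The two breaking bonds show a C9-N6 bond order of 0.59 at the transition state and an N2-C3 bond order of 0.59. The nitrogen bridge shows an N6-N2 bond order of 2.31. Around the carbon frame the same structure has a C9-C8 bond order of 1.24, a C3-C1 bond order of 1.24 and a C1-C8 bond order of 1.60. The two breaking bonds have made 36% of their change in bond order on average. On the look of the transition state, the blind forecast that the transition state would be early holds: the transition state is early.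

And the course of the path? The path has a single stage, and along the path C9-N6 and N2-C3 change together. In the motion across the saddle point, C9-N6 makes up 53% of the stretching of the two breaking bonds in the imaginary mode, and N2-C3 makes up 47% of the stretching of the two breaking bonds in the imaginary mode.

What remains is the energy. Unless something else is named, an energy here is a free energy (low modes after Grimme, 1 M) at B3LYP-D3(BJ)/def2-SVP in the gas phase, and a barrier is counted from the minimum at the reactant end of the path. The step as a whole comes with a reaction energy of -45.0 kcal/mol in free energy (low modes after Grimme, 1 M) between the minima at the two ends of the path at B3LYP-D3(BJ)/def2-SVP in the gas phase. The climb to the saddle point amounts to a 4.7 kcal/mol barrier in free energy (low modes after Grimme, 1 M) above the minimum at the reactant end of the path at B3LYP-D3(BJ)/def2-SVP in the gas phase. The blind forecast of 23.0 kcal/mol for the barrier in free energy (low modes after Grimme, 1 M) above the minimum at the reactant end of the path at B3LYP-D3(BJ)/def2-SVP in the gas phase was 18.3 kcal/mol too high.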